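`C[C:1]([CH3:6])=[CH:3][CH-:7][N+:10]#[C:2]C#N>>C[C:1](=[CH2:6])/[CH:3]=[CH:7]\[N:10]=[CH:2]\C#N`

`C[C:1]([CH3:6])=[CH:3][CH-:7][N+:10]#[C:2]c1ccco1>>C[C:1](=[CH2:6])/[CH:3]=[CH:7]\[N:10]=[CH:2]\c1ccco1`

The two reactions shown share their class: either one, taken from left to right as drawn, is a [1,6] shift of hydrogen from a methyl group, cis to the dipole on the far carbon of the vinyl group, to the nitrile carbon of a C-vinyl nitrile ylide, giving a 2-azatriene.

One group separates the two structures: the cyano member has a cyano group on C2, and the 2-furyl member has a 2-furyl group there. Each left-hand side is a nitrile ylide, with a formal negative charge on C7 and a formal positive charge on N10, the nitrogen of the nitrile unit, whose carbon is C2. C7 is joined to C3, C3 is double-bonded to C1, and C1 carries two methyl groups, one of which is C6 with its hydrogen H6. Each right-hand side is a neutral open chain, with a methylene end at C6 and a hydrogen on C2. The same bonds change in both members. The H6-C2 bond is new on the right-hand side, and the H6-C6 bond is gone. C6-C1 rises to a double bond, C3-C7 rises to a double bond, C1-C3 drops to a single bond, and C2-N10 drops from a triple to a double bond. On the left-hand side the changed group sits on C2 beside N10. On the right-hand side it sits on C2 beside H6, on an atom whose bonds change. C6, C1, C3 and C7 lie further off from it.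

Only the kind of energy changes; level and medium stay B3LYP-D3(BJ)/def2-SVP and the gas phase; neither kind of energy has structures of its own: structures and harmonic frequencies are those of B3LYP-D3(BJ)/def2-SVP; both reaction energies are defined alike: the difference between the reactant and the product, each at its lowest located minimum, with the left-hand side subtracted; which member has the lower, that is the more negative, reaction energy is said only for differences above 1.0 kcal/mol; a molecule's zero-point-corrected energy takes in, beside the electronic energy, the energy that its harmonic vibrations keep at absolute zero.

The cyano member has a reaction energy of -21.4 kcal/mol in electronic energy, the 2-furyl member one of -22.7 kcal/mol; the 2-furyl member's reaction energy is the lower of the two, by 1.3 kcal/mol.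

For the reaction energy in the zero-point-corrected energy the calculation returns -20.5 kcal/mol for the cyano member and -21.6 kcal/mol for the 2-furyl member: the 2-furyl member is lower in reaction energy by 1.1 kcal/mol.

Subtracting the cyano member's reaction energy from the 2-furyl member's gives the energy of a formal exchange: the 2-furyl member's reaction forwards, the cyano member's backwards.

The step from electronic energy to the zero-point-corrected energy changes the reaction energy of the cyano member by +0.9 kcal/mol and that of the 2-furyl member by +1.1 kcal/mol: the difference goes from -1.3 kcal/mol to -1.1 kcal/mol, a change of 0.2 kcal/mol.

In this class, where 123 pairs of 113 reactions are counted, a pair's difference changes by a median of 0.2 kcal/mol, against 1.0 kcal/mol for a reaction energy alone, both as sizes; in eight pairs out of ten the change is 0.3 kcal/mol or less; of 88 pairs with a lower member in electronic energy, that member is still the lower in the zero-point-corrected energy in 85, the other one in none, and the call is too close in 3; the pairs counted for the class include this pair.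

In the case of one more pair from this class, take the difference as it stands in electronic energy and use that value in the zero-point-corrected energy: eight pairs out of ten stay within 0.3 kcal/mol; in 85 of the 88 ranked pairs the lower member stays the same; single reaction energies are shifted at least twice as much, 1.0 kcal/mol against 0.2 kcal/mol in the median; agreement between the two settings is counted; the accuracy of the harmonic treatment is a separate matter.

Held against that rule, this pair's difference changes by 0.2 kcal/mol, within the rule's 0.3 kcal/mol; the 2-furyl member stays the lower member, in electronic energy and in the zero-point-corrected energy.

How often such an estimate holds was counted on some computed cases of the class; for further cases it may hold less often.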